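Which bonds have to be made and which have to be broken in this step: `COC[C:7](c1ccccc1F)=[O+:9][BH3-:3]>>COC[C@@H:7](c1ccccc1F)[O:9][BH2:3]`?

H3-C7 has to be made, and B3-H3 has to be broken. The step drawn here, read from left to right, is a hydride shift from boron to carbon in the Lewis adduct of a borane and a carbonyl compound.

Let us take the two sides in turn. The reactant is a single molecule. Its C7 is a carbonyl carbon, double-bonded to O9, and it carries two further groups: a methoxymethyl group and a phenyl ring with a fluorine on the ring carbon next to the point of attachment. O9 is also bonded to B3, and B3 holds three hydrogens, H3 among them. The drawing puts a formal positive charge on O9 and a formal negative charge on B3.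

The product is a single molecule as well. B3 carries two hydrogens beside O9, and both B3 and O9 are drawn neutral. C7-O9 drops to a single bond, and the former H3 stands on C7 as its fourth substituent, beside O9, the methoxymethyl group and the fluorophenyl ring. These four substituents all differ, and C7 is drawn as a stereocentre with one defined configuration.

The comparison is of electronic energies in the gas phase; the geometries come from B3LYP-D3(BJ)/def2-SVP and stay the same at both levels; each reaction energy is taken between the reactant and the product, each at its lowest located minimum.

At B3LYP-D3(BJ)/def2-SVP this step's reaction energy is -35.6 kcal/mol; at B3LYP-D3(BJ)/def2-TZVP it is -35.1 kcal/mol: the reaction energy shifts by +0.5 kcal/mol.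

Within the class, over 253 counted steps, the shift has its median at +1.1 kcal/mol; +0.3 kcal/mol to +1.5 kcal/mol holds eight of ten; this step, one of those counted, lies inside that span.

As to a further step of the class, add 1.1 kcal/mol to its reaction energy at B3LYP-D3(BJ)/def2-SVP to estimate the one at B3LYP-D3(BJ)/def2-TZVP; the margin is 0.8 kcal/mol, as far as that span reaches from the median; that margin is on the change of level alone.

This step by the rule: -35.6 kcal/mol plus 1.1 kcal/mol comes to -34.5 kcal/mol; the value computed at B3LYP-D3(BJ)/def2-TZVP is -35.1 kcal/mol, 0.6 kcal/mol away, inside the margin.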